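`CN(C)C(=O)[C@H:4]([C:9](=[O:7])[O-:8])[N+:3](=O)[O-]`

A: As drawn, C4 carries four groups: a hydrogen, a nitro group through N3, a dimethylamide carbonyl and a carboxylate through C9. The whole step is `CN(C)C(=O)[C@H:4]([C:9](=[O:7])[O-:8])[N+:3](=O)[O-]>>CN(C)C(=O)[CH:4]=[N+:3]([O-])[O-].[C:9](=[O:7])=[O:8]`.

A: As drawn, from left to right, this step is a loss of carbon dioxide from a nitroacetate anion.

B: Which bonds change in the drawing?

A: C9-C4 breaks, the nitro group's N=O drops to a single bond and C4-N3 rises to a double bond. O8-C9 also rises to a double bond, which gives carbon dioxide.

B: Where should the electron pair from C9-C4 go?

A: The forecaster reasoned that the pair left on C4 would be pushed onto the nitro group. It thought the dimethylamide carbonyl could share weakly in the delocalization.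

B: What does that suggest for the barrier?

A: The forecaster expected the surrounding medium to stabilize the separating charges. It reasoned that C9-C4 would still have to stretch before the charge was relayed. The forecaster expected a barrier eased by the spread of charge and still paid for in that stretching.

B: And the end of the step?

A: The forecaster expected the step to run mildly downhill in electronic energy. It reasoned that the delocalized anion and carbon dioxide would roughly cancel the lost carbon-carbon bond and the lost solvation of a compact carboxylate.

B: Which saddle point do we take, and on what scale?

A: We take the one in which the amide carbonyl is s-trans to the forming C4-N3 double bond. The level is ωB97M-V/def2-TZVP//B3LYP-D3(BJ)/ma-def2-SVP (with p functions on hydrogen) in a conductor-like polarizable continuum model of water, the energies are given in electronic energy and a barrier is counted from the reactant at its lowest located minimum, unless something else is named; the geometries were optimised in that medium too.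

B: Then how high is the bare climb?

A: The climb to that saddle point comes out as a barrier of 16.0 kcal/mol at ωB97M-V/def2-TZVP//B3LYP-D3(BJ)/ma-def2-SVP (with p functions on hydrogen) in a conductor-like polarizable continuum model of water, in electronic energy, above the reactant at its lowest located minimum. The blind forecast of 25.0 kcal/mol for the barrier in electronic energy above the reactant at its lowest located minimum at ωB97M-V/def2-TZVP//B3LYP-D3(BJ)/ma-def2-SVP (with p functions on hydrogen) in a conductor-like polarizable continuum model of water came out 9.0 kcal/mol too high.

B: What happens once the vibrations enter at zero point?

A: The step then has a barrier of 14.4 kcal/mol at ωB97M-V/def2-TZVP//B3LYP-D3(BJ)/ma-def2-SVP (with p functions on hydrogen) in a conductor-like polarizable continuum model of water, in electronic energy with zero-point energy, above the reactant at its lowest located minimum.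

B: And the enthalpy?

A: The enthalpy of activation is the enthalpy difference between the saddle point and the reactant, the heat taken up in reaching the saddle point at constant pressure. The calculation gives a barrier of 14.3 kcal/mol at ωB97M-V/def2-TZVP//B3LYP-D3(BJ)/ma-def2-SVP (with p functions on hydrogen) in a conductor-like polarizable continuum model of water, in enthalpy, above the reactant at its lowest located minimum.

B: Now the free energy.

A: The harmonic treatment yields a barrier of 15.4 kcal/mol at ωB97M-V/def2-TZVP//B3LYP-D3(BJ)/ma-def2-SVP (with p functions on hydrogen) in a conductor-like polarizable continuum model of water, in free energy (harmonic, 1 atm), above the reactant at its lowest located minimum.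

B: How do the low modes enter?

A: Grimme's treatment of them gives a barrier of 14.7 kcal/mol at ωB97M-V/def2-TZVP//B3LYP-D3(BJ)/ma-def2-SVP (with p functions on hydrogen) in a conductor-like polarizable continuum model of water, in free energy (low modes after Grimme, 1 atm), above the reactant at its lowest located minimum.

B: And the standard state?

A: The harmonic route has a barrier of 15.4 kcal/mol at ωB97M-V/def2-TZVP//B3LYP-D3(BJ)/ma-def2-SVP (with p functions on hydrogen) in a conductor-like polarizable continuum model of water, in free energy (harmonic, 1 M), above the reactant at its lowest located minimum. The route with the low modes has a barrier of 14.7 kcal/mol at ωB97M-V/def2-TZVP//B3LYP-D3(BJ)/ma-def2-SVP (with p functions on hydrogen) in a conductor-like polarizable continuum model of water, in free energy (low modes after Grimme, 1 M), above the reactant at its lowest located minimum.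

B: Where does the step lead?

A: The path ends with a 4.7 kcal/mol reaction energy at ωB97M-V/def2-TZVP//B3LYP-D3(BJ)/ma-def2-SVP (with p functions on hydrogen) in a conductor-like polarizable continuum model of water, in electronic energy, between the minima at the two ends of the path. The geometry method assigns a 3.5 kcal/mol reaction energy at B3LYP-D3(BJ)/ma-def2-SVP (with p functions on hydrogen) in a conductor-like polarizable continuum model of water, in electronic energy, between the minima at the two ends of the path.

B: And with the products apart?

A: Separation brings an 8.3 kcal/mol reaction energy at ωB97M-V/def2-TZVP//B3LYP-D3(BJ)/ma-def2-SVP (with p functions on hydrogen) in a conductor-like polarizable continuum model of water, in electronic energy, between the separate, relaxed molecules of the two sides. The blind forecast of -3.0 kcal/mol for the reaction energy in electronic energy between the separate, relaxed molecules of the two sides at ωB97M-V/def2-TZVP//B3LYP-D3(BJ)/ma-def2-SVP (with p functions on hydrogen) in a conductor-like polarizable continuum model of water came out 11.3 kcal/mol too low.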